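The opening thought on seeing `[cH:2]1[cH:1][n:4][n:6][cH:9][n:3]1.C1CC1[CH:11]=[CH2:10]>>C1CC1[C@@H:11]1[C@H:1]2[CH:2]=[N:3][C@H:9]([N:6]=[N:4]2)[CH2:10]1` goes to C1 and C9, the ring carbons linked through N4 and N6. As drawn, from left to right, this step is a Diels-Alder reaction of an azine with an alkene. Here partner A is `[cH:2]1[cH:1][n:4][n:6][cH:9][n:3]1`, which bears C1, C2, N3, N4, N6 and C9, and partner B is `[CH2:10]=[CH:11]C1CC1`, which bears C10 and C11. Two bonds form, C1-C11 and C9-C10, and N4-N6 and C2-N3 rise to double bonds in the bicyclic adduct, while C10-C11 and the other four bonds of the azine ring drop to single bonds.

The forecaster reasoned that partner A would serve as an electron-poor diene across C1 and C9, with partner B as the electron-rich alkene. The forecaster argued that the cyclopropyl group on C11 would leave the unsubstituted C10 the more nucleophilic and more accessible alkene carbon. The forecaster judged C9 the most electrophilic ring carbon for its place between two nitrogens. From these two points one would expect C9-C10 to be clearly shorter than C1-C11 at the transition state.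

The forecaster then turned to the barrier. It reasoned that an unactivated alkene and an unsubstituted ring would offer no strong polarization to pay for disrupting the ring. It thought the cyclopropyl group would give only a modest push. It assumed the nitrogen-rich ring should help through its own reactivity. The forecaster inferred a figure for the barrier from these points. The forecaster concluded that the transition state would be central, since the ring would lose its stabilisation and the new bonds would still be long and unequal.

The two carbon-carbon contacts are the place to begin. At the unsubstituted end of the alkene, the optimised structure has C9-C10 measuring 2.06 Å at the transition state. The forecast of 2.15 Å for C9-C10 was 0.09 Å too long, which counts as a hit. The cyclopropyl-bearing end is next. There the calculation gives C1-C11 measuring 2.23 Å. The forecast of 2.45 Å for C1-C11 was 0.22 Å too long. The path carries the two contacts on to C9-C10 measuring 1.55 Å at the product end of the path and C1-C11 measuring 1.57 Å.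

Energies enter next. Unless something else is named, an energy here is an electronic energy with zero-point energy at B3LYP-D3(BJ)/def2-TZVP on geometries from B3LYP-D3(BJ)/def2-SVP in the gas phase, and a barrier is counted from the separated molecules. The frontier orbitals come first, with the HOMO of partner B at -6.6 eV at B3LYP-D3(BJ)/def2-SVP set against the LUMO of partner A at -2.3 eV at B3LYP-D3(BJ)/def2-SVP. The other pairing sets the HOMO of partner A at -6.6 eV at B3LYP-D3(BJ)/def2-SVP against the LUMO of partner B at 0.4 eV at B3LYP-D3(BJ)/def2-SVP. The gap from the HOMO of partner B to the LUMO of partner A at B3LYP-D3(BJ)/def2-SVP, 4.3 eV, is smaller than the gap from the HOMO of partner A to the LUMO of partner B at B3LYP-D3(BJ)/def2-SVP, 7.0 eV.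

Reaching the geometry of the saddle point has a price for each molecule. Partner A needs 23.7 kcal/mol of electronic energy to distort partner A into its transition-state shape at B3LYP-D3(BJ)/def2-SVP in the gas phase. Partner B needs 11.6 kcal/mol of electronic energy to distort partner B into its transition-state shape at B3LYP-D3(BJ)/def2-SVP in the gas phase. Their contact brings an electronic interaction energy of -19.3 kcal/mol between the two distorted partners at the transition state at B3LYP-D3(BJ)/def2-SVP in the gas phase.

The height of the climb comes in two forms. The simpler form is a barrier in electronic energy above the separated molecules at B3LYP-D3(BJ)/def2-SVP in the gas phase that comes to 15.9 kcal/mol. The form that carries the convention of this discussion is a barrier in electronic energy with zero-point energy above the separated molecules at B3LYP-D3(BJ)/def2-TZVP//B3LYP-D3(BJ)/def2-SVP in the gas phase that comes to 21.0 kcal/mol. The blind forecast of 24.0 kcal/mol for the barrier in electronic energy with zero-point energy above the separated molecules at B3LYP-D3(BJ)/def2-TZVP//B3LYP-D3(BJ)/def2-SVP in the gas phase was 3.0 kcal/mol too high. The step as a whole has a reaction energy of -5.6 kcal/mol in electronic energy with zero-point energy between the separate, relaxed molecules of the two sides at B3LYP-D3(BJ)/def2-TZVP//B3LYP-D3(BJ)/def2-SVP in the gas phase.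

There remains the look of the saddle point. Charges are IAO charges and bond orders are Wiberg bond orders in the IAO basis, at B3LYP-D3(BJ)/def2-SVP. The electron count of the two molecules is one measure: partner B has given up 0.13 e of charge at the transition state, and partner A has taken up 0.13 e of charge at the transition state. The two new contacts are the next measure. The bond order of C1-C11 at the transition state, 0.34, is smaller than that of C9-C10, 0.44. Within the ring, the calculation shows N4-N6 with a bond order of 1.63 at the transition state and C2-N3 with a bond order of 1.62. On the side of N4 and N6 stand C1-N4 with a bond order of 1.25 and N6-C9 with a bond order of 1.20. On the side of C2 and N3 stand C2-C1 with a bond order of 1.23 and C9-N3 with a bond order of 1.23. The old alkene link shows C11-C10 with a bond order of 1.45.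

Progress can also be stated bond by bond: C1-C11 stands at 37% of its change in bond order, and C9-C10 stands at 46% of its change in bond order. On average the two forming bonds stand at 42% of their change in bond order. The balance of the pair is expressed by a synchronicity of 0.89 at the transition state. The path has a single stage. The blind forecast that the transition state would be central holds: the transition state is central. For steps of this kind the more reliable ωB97M-V/def2-TZVP puts the reaction energy about 10 kcal/mol lower than B3LYP-D3(BJ)/def2-TZVP does, which would make it about -16 kcal/mol with zero-point energy for this step.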